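Drawn as `C=[C:4]1[O:7][C:2](=O)[C@@:5]1(C)C(F)(F)F>>C=[C:4]=[C:5](C)C(F)(F)F.O=[C:2]=[O:7]`, the step begins from a four-membered ring of C2, C4, C5 and O7, with a methyl group and a trifluoromethyl group on C5 and a methylene group double-bonded to C4. As drawn, from left to right, this step is a loss of carbon dioxide from a 4-alkylidene beta-lactone to an allene. The reactant `C=[C:4]1[O:7][C:2](=O)[C@@:5]1(C)C(F)(F)F` is the lactone: C2 carries the carbonyl oxygen and is bonded to C5 and O7, and O7 links C2 to C4. C5 is its stereocentre, with C2, C4, the methyl carbon and the trifluoromethyl carbon as four different partners. C5-C2 breaks and O7-C4 breaks. No new bond joins two atoms that were apart in the reactant. C5-C4 rises to a double bond, and C2-O7 rises to a double bond. The product `C=[C:4]=[C:5](C)C(F)(F)F` is the allene, with C4 as its central carbon, doubly bonded to C5 and to the methylene carbon. C5 is an end of the allene with three partners, and this molecule has no stereocentre as drawn. The second product, `O=[C:2]=[O:7]`, is carbon dioxide, in which C2 holds O7 and the carbonyl oxygen by two double bonds. One set of geometries, optimised at B3LYP-D3(BJ)/def2-SVP, serves both levels; the comparison is of electronic energies in the gas phase; a reaction energy is the difference between the separate, relaxed molecules of the two sides. This step's reaction energy reads -0.5 kcal/mol at B3LYP-D3(BJ)/def2-SVP and -8.0 kcal/mol at B3LYP-D3(BJ)/def2-TZVP: a shift of -7.5 kcal/mol. In this class, with 60 steps counted, shifts run from -7.3 kcal/mol to -5.8 kcal/mol in eight cases of ten, with a median of -6.2 kcal/mol; among those counted, this step lies under that span. Given a further step of the class, its reaction energy at B3LYP-D3(BJ)/def2-SVP less 6.2 kcal/mol stands for the one at B3LYP-D3(BJ)/def2-TZVP, usually to within 1.1 kcal/mol, as far as that span reaches from the median; such a margin covers the move from one level to the other and says nothing of the error left at the second. This step by the rule: -0.5 kcal/mol less 6.2 kcal/mol comes to -6.7 kcal/mol; the value computed at B3LYP-D3(BJ)/def2-TZVP is -8.0 kcal/mol, a gap of 1.3 kcal/mol, outside the margin.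

How often such an estimate holds was counted on some computed cases of the class; for further cases it may hold less often.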